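We have one bond to make and one to change, so let us put the step on the board: `N#CCC1(CC#N)CC[C:8](=[O+:2][O-:6])CC1>>N#CCC1(CC#N)CC[C:8]2(CC1)[O:2][O:6]2`. C8-O6 forms. C8-O2 drops to a single bond. Nothing in the drawing breaks. In the reactant C8 carries two ring carbons and O2, O2 bears the positive formal charge and O6 the negative one; in the product both oxygens are neutral and C8 is bonded to each of them. The drawn product holds a three-membered ring of one carbon and two oxygens, attached at that carbon to the six-membered carbocycle. The two cyano-bearing arms share another ring carbon and stay as drawn. The step drawn here, read from left to right, is a closure of a carbonyl oxide to a dioxirane.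

The saddle point between these two ends is one structure, yet the barrier we quote for it can be several numbers. How high is the climb? Which kind of energy do we quote? How far does the number move when we change the kind of energy, and how far when we change the level?

We begin by fixing our convention: the setting, unless another is named: electronic energy, ωB97M-V/def2-TZVP//B3LYP-D3(BJ)/def2-SVP, the gas phase, with a barrier measured from the reactant at its lowest located minimum. The calculation finds a 19.5 kcal/mol barrier above the reactant at its lowest located minimum, in electronic energy at ωB97M-V/def2-TZVP//B3LYP-D3(BJ)/def2-SVP in the gas phase.

Now we walk along the kinds of energy. Our next stop gives us a 19.0 kcal/mol barrier above the reactant at its lowest located minimum, in electronic energy with zero-point energy at ωB97M-V/def2-TZVP//B3LYP-D3(BJ)/def2-SVP in the gas phase. Then we write down an 18.6 kcal/mol barrier above the reactant at its lowest located minimum, in enthalpy at ωB97M-V/def2-TZVP//B3LYP-D3(BJ)/def2-SVP in the gas phase. The board now gets a 19.5 kcal/mol barrier above the reactant at its lowest located minimum, in free energy (harmonic, 1 atm) at ωB97M-V/def2-TZVP//B3LYP-D3(BJ)/def2-SVP in the gas phase.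

The treatment of low modes after Grimme places each vibration's entropy between that of a harmonic oscillator and that of a free rotor, the softer the vibration the closer to the rotor, while zero-point energy and enthalpy stay harmonic. That treatment brings us to a 19.3 kcal/mol barrier above the reactant at its lowest located minimum, in free energy (low modes after Grimme, 1 atm) at ωB97M-V/def2-TZVP//B3LYP-D3(BJ)/def2-SVP in the gas phase. The standard state is the remaining choice, and it takes us to a 19.5 kcal/mol barrier above the reactant at its lowest located minimum, in free energy (harmonic, 1 M) at ωB97M-V/def2-TZVP//B3LYP-D3(BJ)/def2-SVP in the gas phase and to a 19.3 kcal/mol barrier above the reactant at its lowest located minimum, in free energy (low modes after Grimme, 1 M) at ωB97M-V/def2-TZVP//B3LYP-D3(BJ)/def2-SVP in the gas phase.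

Let us turn to the level of theory and leave the geometries alone: keeping the structures of the saddle point and of the minima on both sides as B3LYP-D3(BJ)/def2-SVP gave them, the barrier in electronic energy above the reactant at its lowest located minimum in the gas phase is 22.3 kcal/mol at B3LYP-D3(BJ)/def2-SVP, 21.1 kcal/mol at B3LYP-D3(BJ)/def2-TZVP, 22.4 kcal/mol at ωB97X-D/6-311+G(d,p) and 19.5 kcal/mol at ωB97M-V/def2-TZVP. We take two of these comparisons one at a time. For the first pair on our board, set against B3LYP-D3(BJ)/def2-SVP, B3LYP-D3(BJ)/def2-TZVP//B3LYP-D3(BJ)/def2-SVP lowers the barrier, counted from the reactant at its lowest located minimum, by 1.2 kcal/mol; both barriers are in electronic energy in the gas phase. For the second pair, set against B3LYP-D3(BJ)/def2-SVP, ωB97X-D/6-311+G(d,p)//B3LYP-D3(BJ)/def2-SVP moves the barrier, counted from the reactant at its lowest located minimum, by 0.1 kcal/mol: the two values count as about the same; both barriers are in electronic energy in the gas phase.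

Where does the step lead? The closure shows a reaction energy of -21.6 kcal/mol between the minima at the two ends of the path, in electronic energy at B3LYP-D3(BJ)/def2-SVP in the gas phase. The calculation finds a reaction energy of -26.6 kcal/mol between the minima at the two ends of the path, in electronic energy at ωB97M-V/def2-TZVP//B3LYP-D3(BJ)/def2-SVP in the gas phase.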